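`C[B:5](C)[O:8][CH:2]=[CH2:1].CO[C@H](C)[CH:9]=[O:4]`

Notes to self, barrier bookkeeping. The ring to keep in view has six atoms, C1, C2, O8, B5, O4 and C9, and the step as drawn is `C[B:5](C)[O:8][CH:2]=[CH2:1].CO[C@H](C)[CH:9]=[O:4]>>CO[C@H](C)[C@@H:9]([CH2:1][CH:2]=[O:8])[O:4][B:5](C)C`. As drawn, from left to right, this step is an aldol addition of a boron enolate to an aldehyde over a ring of six in which boron passes from the enolate's oxygen to the aldehyde's.

Read the left side. B5 carries two methyl groups and is bonded to O8; O8 sits on C2; C2 is doubly bonded to the methylene end C1. The other partner brings C9 doubly bonded to O4, and C9 is attached to a carbon bearing a methoxy group and a methyl group. Now the right side. C1-C9 forms and B5-O4 forms, while O8-B5 breaks. C2-O8 rises to a double bond, and C1-C2 and O4-C9 each drop to a single bond. At the transition state the six ring atoms form a chair.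

What I want pinned down: how high is the barrier of this saddle point? Which kind of energy does a quoted figure belong to, and where does its count start? Every figure below describes one and the same structure, so I keep each figure tied to its label.

What follows is electronic energy at ωB97M-V/def2-TZVP on geometries from B3LYP-D3(BJ)/def2-SVP in the gas phase, with each barrier counted from the separated molecules, wherever nothing else is named. On that convention the saddle point carries a 2.8 kcal/mol barrier above the separated molecules, in electronic energy at ωB97M-V/def2-TZVP//B3LYP-D3(BJ)/def2-SVP in the gas phase. The next rung of the ladder is a 5.6 kcal/mol barrier above the separated molecules, in electronic energy with zero-point energy at ωB97M-V/def2-TZVP//B3LYP-D3(BJ)/def2-SVP in the gas phase.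

The enthalpy of activation is the enthalpy of the transition state minus the enthalpy of the starting point. Here the computed figure is a 4.3 kcal/mol barrier above the separated molecules, in enthalpy at ωB97M-V/def2-TZVP//B3LYP-D3(BJ)/def2-SVP in the gas phase. The following rung is a 20.4 kcal/mol barrier above the separated molecules, in free energy (harmonic, 1 atm) at ωB97M-V/def2-TZVP//B3LYP-D3(BJ)/def2-SVP in the gas phase. For the low modes, the calculation has a 20.5 kcal/mol barrier above the separated molecules, in free energy (low modes after Grimme, 1 atm) at ωB97M-V/def2-TZVP//B3LYP-D3(BJ)/def2-SVP in the gas phase. A switch of standard state brings an 18.6 kcal/mol barrier above the separated molecules, in free energy (harmonic, 1 M) at ωB97M-V/def2-TZVP//B3LYP-D3(BJ)/def2-SVP in the gas phase. With both switches in place, the figure is an 18.6 kcal/mol barrier above the separated molecules, in free energy (low modes after Grimme, 1 M) at ωB97M-V/def2-TZVP//B3LYP-D3(BJ)/def2-SVP in the gas phase.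

Where does the count start? Two partners offer two zeros: the separated molecules, and the complex that they form. Counted from the complex of the two partners the barrier in electronic energy at B3LYP-D3(BJ)/def2-SVP in the gas phase is 6.9 kcal/mol higher than counted from the separated molecules. The depth of the complex is no sharp number here: in a double-zeta basis close partners borrow each other's basis functions, and that lowers both the complex and the transition state by a few kcal/mol against the separated molecules.

Now take the complex as the zero and go through the kinds again. The saddle point then carries an 8.3 kcal/mol barrier above the complex of the two partners, in electronic energy at ωB97M-V/def2-TZVP//B3LYP-D3(BJ)/def2-SVP in the gas phase. On the same footing, the calculation has a 13.8 kcal/mol barrier above the complex of the two partners, in free energy (harmonic, 1 atm) at ωB97M-V/def2-TZVP//B3LYP-D3(BJ)/def2-SVP in the gas phase.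

Where does the step lead? The path shows a reaction energy that comes to -23.2 kcal/mol between the minima at the two ends of the path, in electronic energy at B3LYP-D3(BJ)/def2-SVP in the gas phase. The step has a reaction energy that comes to -22.9 kcal/mol between the minima at the two ends of the path, in electronic energy at ωB97M-V/def2-TZVP//B3LYP-D3(BJ)/def2-SVP in the gas phase.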